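`CCC(=O)C1CC[C:9](=[O+:2][O-:1])CC1`

The reacting centre, C9, is a ring carbon flanked by two methylene groups, and it carries a chain of two oxygens, O2 and then the terminal O1. As drawn, C9 is double-bonded to O2, O2 bears a formal positive charge and O1 a formal negative one. Each way round the ring, two methylene groups separate C9 from the carbon that bears the propanoyl group. In full, the step is `CCC(=O)C1CC[C:9](=[O+:2][O-:1])CC1>>CCC(=O)C1CC[C:9]2(CC1)[O:2][O:1]2`. The step drawn here, read from left to right, is a closure of a carbonyl oxide to a dioxirane.

Reading the two sides against each other, one new bond is required: C9-O1 forms, and C9-O2 drops to a single bond. The product as drawn carries no formal charge and holds a three-membered ring made of one carbon and two oxygens. That ring shares its carbon with the ring of six carbons, which stands in both drawings, as does the propanoyl group. The discussion here is confined to this one step of this one molecule. The drawings leave three matters open: where the transition state lies, how high it stands, and how the new bond develops along the path.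

By bond order is meant the Wiberg bond order in the IAO basis, by charge the IAO charge. Unless something else is named, an energy here is an electronic energy at B3LYP-D3(BJ)/def2-SVP in the gas phase and a barrier is counted from the minimum at the reactant end of the path. The path has a single stage.

Where on that path does the transition state lie? The transition state is reached at 0% of the stretch of the path in which the bonds change. Early or late is judged here by the bond order: the forming bond has come 5% of its way at the transition state (early under 40%, late over 60%), which makes it early; the place on the way, in per cent of the stretch, is a second measure.

How high does the transition state stand? The climb to it comes out as a barrier of 23.2 kcal/mol at B3LYP-D3(BJ)/def2-SVP in the gas phase, in electronic energy, above the minimum at the reactant end of the path. Beside it stands a barrier of 20.2 kcal/mol at ωB97M-V/def2-TZVP//B3LYP-D3(BJ)/def2-SVP in the gas phase, in electronic energy, above the minimum at the reactant end of the path.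

The atoms to watch along the path are C9 and O1. For this pair, 24% into the stretch of the path in which the bonds change, the electronic energy at B3LYP-D3(BJ)/def2-SVP in the gas phase stands at 20.7 kcal/mol above the minimum at the reactant end of the path; C9-O1 is 1.92 Å long (bond order 0.49).

At what point of the stretch has C9-O1 made half of its change? C9-O1 has made half of its change by 40% of the stretch of the path in which the bonds change.

Staying with C9 and O1, 94% into the stretch of the path in which the bonds change, the electronic energy at B3LYP-D3(BJ)/def2-SVP in the gas phase stands at 6.6 kcal/mol below the minimum at the reactant end of the path; C9-O1 is 1.49 Å long (bond order 0.87).

The path goes on beyond the point at 94% of that stretch: the energy there is still 11.6 kcal/mol above the minimum at the product end of the path. The step as a whole comes to a -18.2 kcal/mol reaction energy at B3LYP-D3(BJ)/def2-SVP in the gas phase, in electronic energy, between the minima at the two ends of the path.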